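`C[B:6](C)[O:8][CH:1]=[CH2:9].c1coc(C[CH:5]=[O:7])n1`

The ring of atoms in which the bonds change has six members, in the order B6, O8, C1, C9, C5, O7, and the reaction as drawn is `C[B:6](C)[O:8][CH:1]=[CH2:9].c1coc(C[CH:5]=[O:7])n1>>C[B:6](C)[O:7][C@@H:5](Cc1ncco1)[CH2:9][CH:1]=[O:8]`. As drawn, from left to right, this step is an aldol addition of a boron enolate to an aldehyde over a ring of six in which boron passes from the enolate's oxygen to the aldehyde's. Four ring atoms, B6, O8, C1 and C9, come from the enolate, and two, C5 and O7, come from the aldehyde. The enolate, `[CH2:9]=[CH:1][O:8][B:6](C)C`, has two methyl groups and O8 on B6, and O8 stands on C1, the inner carbon of a carbon-carbon double bond whose outer end, C9, is a methylene carbon. The aldehyde, `[O:7]=[CH:5]Cc1ncco1`, has its carbonyl group at C5 and O7. C5 bears one hydrogen and a methylene link to an oxazole ring, attached at the ring carbon between the ring oxygen and the ring nitrogen. No atom in any of the species carries a formal charge. The product side holds one molecule, `C[B:6](C)[O:7][C@H:5]([CH2:9][CH:1]=[O:8])Cc1ncco1`. In it the new bond C9-C5 forms, the new bond B6-O7 forms, and O8-B6 breaks. C1-O8 rises to a double bond, C9-C1 drops to a single bond, and O7-C5 drops to a single bond. C1 and O8 make up an aldehyde group in the product, joined through the methylene carbon C9 to C5. C5 is a stereocentre there, drawn as one configuration. Geometries, harmonic frequencies and energies are all computed at B3LYP-D3(BJ)/def2-SVP in the gas phase; throughout this class two molecules become one; each reaction energy is the difference between the separate, relaxed molecules of the two sides: what the product side has, less what the reactant side has. This step has an electronic reaction energy of -30.8 kcal/mol; with zero-point energy it stands at -27.3 kcal/mol: a correction of +3.5 kcal/mol. Every vibration keeps some energy even at absolute zero, its zero-point energy, and the correction is the change of that energy; one molecule made from two has more vibrations than the two had together. Whatever the class, over 30,156 computed steps in which two molecules become one, the largest with 28 non-hydrogen atoms, the median of the corrections is +4.5 kcal/mol and four in five fall between +3.4 kcal/mol and +5.6 kcal/mol; a step of an unknown class can go by the rule by the count of molecules: add 4.5 kcal/mol to its electronic reaction energy, with a margin of 1.1 kcal/mol. That count is mostly of cycloadditions, though, and a whole class of any kind can lie outside its margin. +4.2 kcal/mol is the median correction of 70 counted steps of this one class; four in five of them lie from +3.3 kcal/mol to +4.8 kcal/mol; this step lies inside that range. The class's own rule puts the reaction energy with zero-point energy of a further step of the class at its electronic reaction energy plus 4.2 kcal/mol, margin 0.9 kcal/mol, and at least four in five of the counted corrections lie that near the median; such a margin covers the correction alone and says nothing of how accurate either reaction energy is. On this step, by the count of molecules alone, -30.8 kcal/mol plus 4.5 kcal/mol gives -26.3 kcal/mol, which lies 1.0 kcal/mol from the computed -27.3 kcal/mol: inside the count's margin of 1.1 kcal/mol. The class's rule, worked likewise: -30.8 kcal/mol plus 4.2 kcal/mol gives -26.6 kcal/mol, and that lies 0.7 kcal/mol from the computed -27.3 kcal/mol, inside the class's margin of 0.9 kcal/mol; on this step the class's rule is the closer of the two.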